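Groups at the reacting atoms, read straight off the drawing: `C[C:2]1=[CH:8][C@@H:7](Cl)[O:6]1>>C[C:2](/[CH:8]=[CH:7]\Cl)=[O:6]`. C2 carries a methyl group. C8 carries one hydrogen. C7 carries a chlorine and one hydrogen, and it is the one stereocentre in the reactant. O6 has no substituent; it is the ring oxygen, bonded to C2 and to C7.

The reactant is a four-membered ring of three carbons and one oxygen, with one carbon-carbon double bond inside the ring. Walking round it: C2 is double-bonded to C8, C8 is single-bonded to C7, C7 is single-bonded to O6, and O6 is bonded back to C2. The methyl group sits on the alkene carbon C2 and the chlorine on the saturated carbon C7. Both of these carbons are attached to O6, and both are attached to C8.

The product has no ring. It is a methyl ketone: C2 is the carbonyl carbon, O6 is the carbonyl oxygen, and C2 carries the methyl group and a two-carbon arm, C8 then C7, with the chlorine still on C7. As drawn, C2 and the chlorine stand on the same side of the C8-C7 double bond, and C7 is no longer a stereocentre. Nothing enters and nothing leaves: reactant and product are isomers.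

The step drawn here, read from left to right, is a four-electron ring opening of a 2H-oxete.

Now the bonds, one at a time. O6-C7 breaks, and it is the one bond that is lost. No bond forms between atoms that were unbonded in the reactant. The other three bonds stay in place and change order. O6-C2 rises to a double bond: this is the carbonyl of the product. C8-C7 rises to a double bond: this is the alkene of the product. C2-C8 drops to a single bond: the ring double bond of the reactant is gone. Every one of the four ring bonds is on that list, and no bond outside the ring changes: the methyl group stays on C2, the chlorine stays on C7, and the hydrogens stay on C8 and C7.

Counted from the minimum at the reactant end of the path, the energies are electronic, at B3LYP-D3(BJ)/def2-SVP in the gas phase; how far a bond has come is measured by the share made of its change in Wiberg bond order from end to end of the path. 31.3 kcal/mol up to the saddle point, -24.6 kcal/mol from end to end of the path. The saddle point in numbers: O6-C7 2.05 Å (bond order 0.47). The 209 steps of its class, computed alike, have a median of 48% for how far the breaking bond has come at the saddle point, and eight of ten lie between 45% and 57%; here it is 53%: this step lies inside that span. Halved at the median of their reaction energies, -27.6 kcal/mol, these steps show a median of 48% at the saddle points of the more downhill half and of 50% in the other half: 2 points apart, the more downhill half the less far along, but step by step the tie is weak (a correlation of +0.23 between reaction energy and progress; under +0.50): in this class the two halves do not part clearly; this step is of the less downhill half. Beside two other classes computed alike, from the most downhill on, each with its median reaction energy and the median of how far the bonds have come at its saddle points: 165 steps of the kind a Curtius rearrangement: -47.7 kcal/mol, 35%; this step's own class, 209 steps: -27.6 kcal/mol, 48%; 90 steps of the kind a retro-Diels-Alder loss of an alkyne from a 7-oxanorbornadiene to a furan: +11.2 kcal/mol, 60%. Eight of ten or more of the steps of this step's class keep within 9 points of its median; allow for as much on a next step of the class. At the more reliable ωB97M-V/def2-TZVP the median reaction energy for the Curtius rearrangement would be about -56 kcal/mol in place of -47.7 kcal/mol.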